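The forecaster could see the drawn structures, the bonds that change, the level and the medium, and it could see no number of the calculation. What lay in front of it was this reaction: `COC(=O)[C:4]1=[C:6](c2cccc(F)c2)[N:8](C)[C:9](=[O:7])[C:5]1=[O:3]>>COC(=O)[C:4](/[C:6](c1cccc(F)c1)=[N:8]/C)=[C:5]=[O:3].[C-:9]#[O+:7]`. As drawn, from left to right, this step is a loss of carbon monoxide from a pyrrole-2,3-dione to an imidoylketene.

What does the drawing hold? The ring has five atoms: N8, C9, C5, C4 and C6. N8 bears a methyl group, C9 bears O7, C5 bears O3, C4 bears the methyl ester group and C6 bears a fluorinated phenyl ring. N8-C9 and C9-C5 break, so C9 leaves with O7 as carbon monoxide. The remaining chain ends in C5 and O3 on one side and in N8 and its methyl group on the other. N8-C6 rises to a double bond, C5-C4 rises to a double bond, C9-O7 rises to a triple bond and C4-C6 drops to a single bond.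

Which of the two breaking bonds should give way more easily? The forecaster reasoned that C9-C5 joins two carbonyl carbons and would be intrinsically weak. It argued that the ester group and the ketone oxygen would loosen this bond further. The forecaster thought that N8-C9 would be stiffened as an amide bond by the nitrogen lone pair. It expected that lone pair to keep its hold on C9 until the departing fragment was almost free carbon monoxide. The transition state should therefore show C9-C5 stretched a long way and N8-C9 stretched a good deal less.

How high should the climb be, and where should its top stand? The forecaster reasoned that the aryl group on C6 and the ester on C4 would ease the ring opening by stabilising the new conjugation. It reasoned that cleaving a cyclic amide and making a cumulene would still be costly. The forecaster concluded that the transition state would be central because the products would lie above the reactant and one bond would lead the other.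

Now the optimised geometry. The two breaking bonds start from N8-C9 at 1.40 Å at the reactant end of the path and C9-C5 at 1.56 Å. At the saddle point the calculation has N8-C9 at 2.10 Å at the transition state, and the forecast of 1.65 Å for N8-C9 is 0.45 Å shorter than the calculated value. On the other side of C9 the structure shows C9-C5 at 2.27 Å; the forecast of 2.25 Å for C9-C5 is 0.02 Å shorter than the calculated value and counts as a hit.

What motion carries the molecule over this saddle? The transition state has a single imaginary frequency of 207i cm-1. N8-C9 makes up 39% of the stretching of the two breaking bonds in the imaginary mode, and C9-C5 makes up 61% of the stretching of the two breaking bonds in the imaginary mode. Along the path the bonds change in one stage.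

What does the step cost? The level is ωB97X-D/def2-TZVP//B3LYP-D3(BJ)/def2-SVP in the gas phase and the energies are given in electronic energy, unless something else is named; a barrier is counted from the minimum at the reactant end of the path. Across the whole step the calculation finds a reaction energy of 30.4 kcal/mol in electronic energy between the minima at the two ends of the path at ωB97X-D/def2-TZVP//B3LYP-D3(BJ)/def2-SVP in the gas phase. With the saddle point and the minima on both sides kept as optimised at B3LYP-D3(BJ)/def2-SVP, the barrier in electronic energy above the minimum at the reactant end of the path in the gas phase comes to 45.4 kcal/mol at B3LYP-D3(BJ)/def2-SVP, 43.7 kcal/mol at B3LYP/6-31G(d), 46.3 kcal/mol at ωB97X-D/6-311+G(d,p), 51.7 kcal/mol at ωB97X-D/def2-SVP and 46.4 kcal/mol at ωB97X-D/def2-TZVP. The blind forecast of 35.0 kcal/mol for the barrier in electronic energy above the minimum at the reactant end of the path at ωB97X-D/def2-TZVP//B3LYP-D3(BJ)/def2-SVP in the gas phase lies 11.4 kcal/mol under the calculated value.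

What does a continuum medium do to the climb? Going from the gas phase to a conductor-like polarizable continuum model of toluene at B3LYP-D3(BJ)/def2-SVP, in electronic energy, raises the barrier, counted from the reactant at its lowest located minimum, by 3.1 kcal/mol, and going from the gas phase to the SMD (solvation model based on density) continuum model of toluene at B3LYP-D3(BJ)/def2-SVP, in electronic energy, raises the barrier, counted from the reactant at its lowest located minimum, by 4.6 kcal/mol. Going from the gas phase to a conductor-like polarizable continuum model of acetonitrile at B3LYP-D3(BJ)/def2-SVP, in electronic energy, raises the barrier, counted from the reactant at its lowest located minimum, by 5.6 kcal/mol, and going from the gas phase to the SMD (solvation model based on density) continuum model of acetonitrile at B3LYP-D3(BJ)/def2-SVP, in electronic energy, raises the barrier, counted from the reactant at its lowest located minimum, by 7.2 kcal/mol.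

The charges are IAO charges and the bond orders are of Wiberg's kind, in the IAO basis, at B3LYP-D3(BJ)/def2-SVP. What of the atoms that lose their bonds? The nitrogen appears with N8 with a charge of -0.15 e at the reactant end of the path and N8 with a charge of -0.22 e at the transition state. The departing carbon has C9 with a charge of 0.38 e at the reactant end of the path and C9 with a charge of 0.18 e at the transition state. The future ketene carbon has C5 with a charge of 0.31 e at the reactant end of the path and C5 with a charge of 0.46 e at the transition state.

Where does the saddle point stand between the two ends of the path? The bond order of N8-C9 at the transition state, 0.30, is larger than that of C9-C5, 0.24. The carbon skeleton and the imine link show N8-C6 with a bond order of 1.72 at the transition state, C5-C4 with a bond order of 1.42 and C4-C6 with a bond order of 1.08. The two carbon-oxygen bonds show C9-O7 with a bond order of 2.33 and C5-O3 with a bond order of 2.04. On average the two breaking bonds stand at 73% of their change in bond order, with a synchronicity of 1.00 at the transition state. The blind forecast that the transition state would be central does not hold: the transition state is late.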